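I begin with what is drawn: `C([C@@H]1[CH2:6][C@@]1(CO)Cn1c(=O)[nH]c(c(c1)C#C)=O)O.c12C(=O)[N:7](C(c2cccc1)=O)[O:5]>>O=c1c(C#C)cn(C[C@@]2(CO)[C@H](CO)[CH:6]2)c([nH]1)=O.[OH:5][N:7]1C(=O)c2ccccc2C1=O`. The reaction is a hydrogen atom transfer to the phthalimide N-oxyl radical. The substrate carries a three-membered carbon ring. A hydroxymethyl group sits on each of two ring carbons. One of these two also bears a methylene link to a nitrogen of the uracil ring, and that ring carries an ethynyl group. The remaining ring carbon is C6, a methylene carbon bearing H6. The partner is the phthalimide oxyl, with O5 bonded to N7. On the right of the arrow, the former H6 is bonded to O5. So H6-O5 forms and C6-H6 breaks. I also keep an eye on N7-O5.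

What should this cost? The forecaster had the drawings, the bonds that change, the method and what was asked, and no number. The forecaster reasoned that C6-H6 would be among the strongest carbon-hydrogen bonds in saturated systems. It reasoned that the ring radical would gain almost nothing from its neighbours. The forecaster thought the new oxygen-hydrogen bond would be fairly weak. It concluded that the step should be uphill. The forecaster reasoned that the barrier should exceed that climb. The forecaster expected little help from polar charge transfer, since the ring carbon should be a poor donor. It pictured a late transition state that should resemble the products. The forecaster expected C6-H6 to be stretched at the transition state. H6-O5 should be short but longer than a finished oxygen-hydrogen bond.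

I turn to the calculation. Now the energies: barriers count from the complex of the two partners, in gas-phase free energy (298 K and 1 atm, Grimme's treatment of low modes). A neural network potential named OrbMol v2 produced the structures and energies. The potential stands in for ωB97M-V with def2-TZVPD. A small network trained on similar steps at the potential's target DFT level corrected each electronic energy. Next comes a 32.9 kcal/mol reaction energy from one end of the path to the other, the products staying together as one complex. For the step itself I find a barrier that comes to 34.7 kcal/mol. The blind guess of 26.0 kcal/mol for the barrier came out 8.7 kcal/mol too low. A single arrangement and conformer of the partners was followed, and a lower one may exist.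

Now the bonds. In the reactants I find a C6-H6 distance of 1.08 Å at the path's start, with N7-O5 of length 1.25 Å at the path's start in the partner. In the products I find an H6-O5 distance of 0.98 Å at the end of the path, with an N7-O5 distance of 1.36 Å at the path's end in the same molecule.

Now the saddle point. I find N7-O5 of length 1.34 Å at the saddle point. The carbon side comes next, and I read C6-H6 measuring 1.39 Å in the transition structure. The guess of 1.39 Å for C6-H6 proved right to the printed digit. On the oxygen side I have H6-O5 measuring 1.13 Å in the transition state. The forecast of 1.14 Å for H6-O5 ended up 0.01 Å too long. The thermal terms come from the uncorrected potential.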